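The drawing first, `C[N+:2](C)(C)[N-:1][C:9](=[O:5])[c:6]1cccc(Br)c1>>C[N:2](C)C.Brc1ccc[c:6]([N:1]=[C:9]=[O:5])c1`: on the left N2 carries three methyl groups and a formal plus charge, and its fourth bond goes to N1, which carries a formal minus charge. N1 has C9 as its other neighbour. C9 is the acyl carbon, double-bonded to O5 and single-bonded to C6, and C6 belongs to a benzene ring with a bromine meta to it. The step drawn here, read from left to right, is a Curtius-type rearrangement of an N-acyl aminimide, the carbon group passing from the acyl carbon to nitrogen as the tertiary amine leaves. Molecules to keep straight: one reactant, overall neutral, with its two formal charges on adjacent nitrogens; two products, trimethylamine and an aryl isocyanate. Bonds to track: C6-N1 forms, C6-C9 breaks, N1-N2 breaks, and C9-N1 rises to a double bond. N2 ends up in the amine, uncharged, with its three methyl groups. N1, C9 and O5 make up the isocyanate group, which has no formal charge and hangs on the ring through C6. Nothing was optimised in a solvent model: the gas-phase geometries are kept, and the energy in such a model is computed on them as they are; every barrier here is an electronic energy at B3LYP-D3(BJ)/def2-SVP; every barrier is taken from the reactant at its lowest located minimum. This step's barrier stands at 36.2 kcal/mol in the gas phase and at 38.6 kcal/mol in a conductor-like polarizable continuum model of toluene, a shift of +2.4 kcal/mol with the change of medium. Across the 33 steps counted in this class, the shift of the barrier has +2.9 kcal/mol as its median and +2.3 kcal/mol to +3.2 kcal/mol as the span of eight in ten; this step, itself counted, lies within that span. With a further step of the class in view, the barrier in the gas phase plus 2.9 kcal/mol serves as the estimate of the one in the conductor-like model of toluene, plus or minus 0.6 kcal/mol, the span's greatest distance from the median; what the margin covers is the shift's spread among the counted steps, not a model's error. For the step at hand, 36.2 kcal/mol plus 2.9 kcal/mol gives 39.1 kcal/mol, and the calculation in the conductor-like model of toluene has 38.6 kcal/mol, and that leaves 0.5 kcal/mol, inside the margin; the barrier in the gas phase, left as it is, lies 2.4 kcal/mol from the value computed in the conductor-like model of toluene.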